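`C=C/[CH:3]=[CH:8]\[CH:4]=[CH:2]/[CH2:9]C1CCC1>>C=C[CH2:3]/[CH:8]=[CH:4]\[CH:2]=[CH:9]\C1CCC1`

`C=C/[CH:3]=[CH:8]\[CH:4]=[CH:2]/[CH2:9]C(F)F>>C=C[CH2:3]/[CH:8]=[CH:4]\[CH:2]=[CH:9]\C(F)F`

One class holds both reactions shown: taken from left to right as drawn, either one is a [1,5]-sigmatropic hydrogen shift.

The cyclobutyl member and the difluoromethyl member share one labelled carbon chain, running C3, C8, C4, C2, C9, with a vinyl group on C3 at one end and the varied group on C9 at the other. The left-hand side of each reaction is an open chain with three carbon-carbon double bonds, in which C9 is the saturated chain atom and carries H9. The right-hand side is an isomer of it, again with three carbon-carbon double bonds, in which C3 is the saturated chain atom and carries the former H9. The H9-C3 bond is new on the right-hand side, and the H9-C9 bond is gone. C9-C2 rises to a double bond, C4-C8 rises to a double bond, C2-C4 drops to a single bond, and C8-C3 drops to a single bond. The one changed group is a ring of four carbon atoms in the cyclobutyl member and a carbon atom bearing two fluorine atoms and one hydrogen atom in the difluoromethyl member. On both sides this group stands directly on C9, one of the atoms whose bonds change. C9 is saturated on the left-hand side and doubly bonded on the right-hand side. Four carbon-carbon bonds separate C9 from C3.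

Which member has the lower, that is the more negative, reaction energy is said only for differences above 1.0 kcal/mol; the reaction energies compared are electronic ones, for the gas phase; for both members the reaction energy is taken between the reactant and the product, each at its lowest located minimum, right-hand side less left-hand side; the same structures, those optimised at B3LYP-D3(BJ)/def2-SVP, are used at both levels. At B3LYP/def2-SVP, 3.7 kcal/mol is computed as the reaction energy of the cyclobutyl member, 7.3 kcal/mol as that of the difluoromethyl member: the cyclobutyl member is lower in reaction energy by 3.6 kcal/mol. The cyclobutyl member's reaction energy at B3LYP-D3(BJ)/def2-SVP amounts to 4.9 kcal/mol, the difluoromethyl member's to 7.6 kcal/mol; the cyclobutyl member's reaction energy is the lower of the two, by 2.7 kcal/mol. The difference, the difluoromethyl member's reaction energy less the cyclobutyl member's, is what a formal exchange would cost or give: the difluoromethyl member's reaction forwards together with the cyclobutyl member's backwards. From B3LYP/def2-SVP to B3LYP-D3(BJ)/def2-SVP, +1.2 kcal/mol is the shift of the cyclobutyl member's reaction energy and +0.3 kcal/mol that of the difluoromethyl member's; with its sign, the difference is +3.6 kcal/mol before and +2.7 kcal/mol after the change, 0.9 kcal/mol apart. For this class the count runs over 243 pairs, which draw on 139 reactions: 0.4 kcal/mol is the median size of a difference's change, 0.7 kcal/mol that of a reaction energy's shift; in eight pairs out of ten the change is 1.1 kcal/mol or less; of 134 pairs with a lower member at B3LYP/def2-SVP, that member is still the lower at B3LYP-D3(BJ)/def2-SVP in 117, the other one in 2, and the call is too close in 15; this pair was itself counted for the class. For one more pair from the class, no correction is applied: the difference at B3LYP/def2-SVP is taken over at B3LYP-D3(BJ)/def2-SVP, and eight times out of ten that misses by 1.1 kcal/mol or less; of the 134 ranked pairs the ranking survives in 117; for a single reaction energy the median shift is 0.7 kcal/mol: above a difference's 0.4 kcal/mol, yet under twice that; whether either level is right in itself, these counts do not say. Held against that rule, this pair's difference changes by 0.9 kcal/mol, within the rule's 1.1 kcal/mol; the cyclobutyl member stays the lower member, at B3LYP/def2-SVP and at B3LYP-D3(BJ)/def2-SVP.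

How often such an estimate holds was counted on some computed cases of the class; for further cases it may hold less often.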